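Bonds to account for in `C[C:2]1=[C:11](c2ccccn2)[CH2:1][CH:7]=[CH:4][CH2:8]1>>C[c:2]1[c:11](-c2ccccn2)[cH:1][cH:7][cH:4][cH:8]1.[H][H]`: H1-H8 has to form, while H1-C1 and C8-H8 have to break. The step drawn here, read from left to right, is a loss of dihydrogen from a cyclohexa-1,4-diene to an arene.

The reactant `C[C:2]1=[C:11](c2ccccn2)[CH2:1][CH:7]=[CH:4][CH2:8]1` is a six-membered carbon ring, running C1, C7, C4, C8, C2, C11 and back to C1, with C4-C7 and C11-C2 as its double bonds. C1 is a methylene carbon that carries H1 and one further hydrogen, and its ring neighbours are C7 and C11. C8 is the other methylene carbon, carrying H8 and one further hydrogen, with C4 and C2 as its ring neighbours. C11 bears a pyridine ring, joined through the carbon next to its nitrogen, and C2 bears a methyl group. H1 and H8 leave as dihydrogen, `[H][H]`. What is new in the product `C[c:2]1[cH:8][cH:4][cH:7][cH:1][c:11]1-c1ccccn1` is the benzene ring, in which C1 and C8 each bear one hydrogen.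

Both barriers are electronic energies in the gas phase, counted from the reactant at its lowest located minimum, on geometries from B3LYP-D3(BJ)/def2-SVP. 44.7 kcal/mol at B3LYP-D3(BJ)/def2-SVP, 48.8 kcal/mol at ωB97M-V/def2-TZVP: this step's barrier moves by +4.1 kcal/mol between the two. In its class 117 steps are computed alike, median move +3.7 kcal/mol; between +3.2 kcal/mol and +4.0 kcal/mol fall eight of ten moves: this step lies over the upper end of that span. What carries over to a next step computed alike is the barrier at B3LYP-D3(BJ)/def2-SVP plus the class's median, with an allowance of 0.5 kcal/mol, as an estimate of the barrier at ωB97M-V/def2-TZVP: no fewer than eight of ten counted steps lay within the allowance. If nothing is added, this step's barrier at B3LYP-D3(BJ)/def2-SVP is 4.1 kcal/mol off the one at ωB97M-V/def2-TZVP; after the median is added the sum, 48.4 kcal/mol, stands 0.4 kcal/mol away, within the allowance; that allowance is the span's longer side from the median: a step can lie beyond the end nearer the median and within the allowance. This step is itself among the 117 steps counted.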